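Notes on this one, for later. What the forecaster could see: the two structures, the bonds that change, the level, the medium and what was asked. What it could not see: any number from the calculation.

The step as drawn is `CO[C:5]([CH:7]=[CH2:8])=[CH2:6].O=[N+]([O-])/[CH:3]=[CH:2]/C(F)(F)F>>CO[C:5]1=[CH:7][CH2:8][C@@H:3]([N+](=O)[O-])[C@H:2](C(F)(F)F)[CH2:6]1`. The step drawn here, read from left to right, is a Diels-Alder reaction. Partner A is `[CH2:8]=[CH:7][C:5](=[CH2:6])OC`, which bears C5, C6, C7 and C8, and partner B is `O=[N+]([O-])/[CH:3]=[CH:2]/C(F)(F)F`, which bears C2 and C3. Reading the drawing, the methoxy group stands on C5, the nitro group on C3 and the trifluoromethyl group on C2. The product holds a six-membered ring. The two new bonds are C8-C3 and C6-C2. C7-C5 rises to a double bond, while C5-C6, C8-C7 and C3-C2 each drop to a single bond.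

The forecaster reasoned that the methoxy group would push electron density toward the end next to it, making C6 the most nucleophilic carbon of partner A. It reasoned that the nitro group would make C2 the most electrophilic site of partner B, with the trifluoromethyl group adding inductive withdrawal there. The forecaster pictured the two partners as polarized in a matched way. C6-C2 should therefore be the first and dominant contact, and C8-C3 should trail well behind it. The forecaster guessed a length for each bond at the transition state, with C6-C2 fairly advanced and C8-C3 still long. It reasoned that the orbital energy gap should be small and the barrier low for a step of this type. The forecaster concluded that a low barrier on a strongly downhill ring formation would place the transition state early.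

Now the calculation, starting with geometry. The optimised structure has a C6-C2 distance of 2.16 Å at the transition state; the forecast of 2.08 Å for C6-C2 proved 0.08 Å too short, which counts as a hit. Its partner bond comes in at a C8-C3 distance of 2.70 Å. The forecast of 2.82 Å for C8-C3 proved 0.12 Å too long, which counts as a hit. For scale, the same two bonds have a C6-C2 distance of 1.55 Å at the product end of the path and a C8-C3 distance of 1.53 Å.

How far have the bonds come? Charges are IAO charges and bond orders are Wiberg bond orders in the IAO basis, at B3LYP-D3(BJ)/def2-SVP. The two new bonds carry a C6-C2 bond order of 0.39 at the transition state and a C8-C3 bond order of 0.14. As a share of the whole change, C6-C2 stands at 37% of its change in bond order, and C8-C3 stands at 12% of its change in bond order. On average the two forming bonds stand at 24% of their change in bond order. The blind forecast that the transition state would be early holds: this is an early transition state.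

Next, the rest of the bonds. Within the four-carbon chain of partner A, the optimised structure has a C5-C6 bond order of 1.40 at the transition state, a C7-C5 bond order of 1.19 and a C8-C7 bond order of 1.72. The carbon pair of partner B comes with a C3-C2 bond order of 1.47. On the charge between the two molecules, partner A has given up 0.29 e of charge at the transition state, and partner B has taken up 0.29 e of charge at the transition state. Along the path the bonds change in one stage.

Then the energies. Unless something else is named, an energy here is an electronic energy at ωB97M-V/def2-TZVP on geometries from B3LYP-D3(BJ)/def2-SVP in the gas phase and a barrier is counted from the separated molecules. On what it takes to bend the two molecules into shape, the electronic distortion energy of partner A at B3LYP-D3(BJ)/def2-SVP in the gas phase, 17.0 kcal/mol, is larger than that of partner B, 11.4 kcal/mol. Against that stands an electronic interaction energy of -27.3 kcal/mol between the two distorted partners at the transition state at B3LYP-D3(BJ)/def2-SVP in the gas phase. The step as a whole comes with a -55.4 kcal/mol reaction energy in electronic energy between the separate, relaxed molecules of the two sides at ωB97M-V/def2-TZVP//B3LYP-D3(BJ)/def2-SVP in the gas phase.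

Last, the climb itself. On the geometries optimised at B3LYP-D3(BJ)/def2-SVP, the saddle point's and those of the minima on both sides, the barrier in electronic energy above the separated molecules in the gas phase comes to 6.5 kcal/mol at B3LYP-D3(BJ)/def2-TZVP, 8.3 kcal/mol at ωB97X-D/6-311+G(d,p) and 10.2 kcal/mol at ωB97M-V/def2-TZVP. The blind forecast of 10.0 kcal/mol for the barrier in electronic energy above the separated molecules at ωB97M-V/def2-TZVP//B3LYP-D3(BJ)/def2-SVP in the gas phase proved 0.2 kcal/mol too low, which counts as a hit.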